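Start with the groups on the metal in this step, where an iridium hydride complex meets a tetralone: `c1ccc2c(c1)CC[C@@H](c1ccncc1)[C:6]2=[O:5].[IrH+:1]<-1<-2<-3<-4<-5([N:4](S(=O)(=O)C)CC[NH2:3]5)<-[cH]5[cH]4[cH-]1[cH]3[cH]52>>c1ccc2c(c1)CC[C@@H](c1ccncc1)[C@@H:6]2[OH:5].[Ir+:1]<-1<-2<-3<-45([N:4](S(=O)(=O)C)CC[NH:3]5)<-[cH-]5[cH]1[cH]4[cH]3[cH]25`. The ligands of Ir1 at the start include cyclopentadienyl and a mesylated ethylenediamine. An arrow shows a ligand atom that lends electrons to the metal, and neighbouring carbons with arrows are held side-on as one unit. Ir1 also holds the hydride H1, and N3 of the diamine holds H3. The tetralone carries a pyridyl ring on the carbon beside C6. The whole is neutral, as the charges drawn on the metal and on its ring cancel. What happens here is the reduction of a carbonyl group by an iridium hydride and the amine bound beside it. In the drawing C6-H1 and O5-H3 form, and Ir1-H1 and N3-H3 break. Both energies and geometries rest on OrbMol v2 (a neural network potential). At the start and at the end the two drawn molecules make up one complex. The aromatic ring on C6 faces the ring ligand of Ir1, and the opposite arrangement was not computed.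

The forecaster had the structures, the type of step, the method and a remark on the start, but no number. The forecaster reasoned that the electron-rich, neutral half-sandwich metal pushed hard on hydride H1, while coordination acidified H3 on N3. The mesyl group on N4 pulled density from iridium, which it took to temper the hydride somewhat yet to help the amido end, with N3 donating into the metal. It pictured a hydrogen-bonded encounter complex at the start, with H3 already reaching to O5, and a concerted but asynchronous transfer with the hydride well ahead of the proton. Much of the cost, it thought, lay in losing conjugation between the carbonyl and the fused aromatic ring and in the hindrance from the pyridyl-bearing carbon, with the contact between the aromatic ring on C6 and the cyclopentadienyl ring paying some back. The forecaster expected a modest barrier, given the hydrogen bond kept at the start. It judged the trade of a strong iridium-hydrogen bond for carbon-hydrogen and oxygen-hydrogen bonds, with an electron-poor metal and the conjugation gone at the end, to be near thermoneutral to slightly uphill, the alcohol staying hydrogen-bonded to N3. From a slightly uphill step it reasoned to a central to slightly late saddle point, with C6-H1 well stretched and Ir1-H1 lengthened only modestly.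

Now the calculation. OrbMol v2 approximates ωB97M-V/def2-TZVPD; a small network trained at this level on like steps corrected the electronic energies. Zero-point energy is left out of the electronic energies, and a hydrogen moves in this step. Energies are gas-phase electronic energy, measured from the starting minimum. The first minimum faces a climb of 24.0 kcal/mol to the saddle point. One conformer and arrangement of the partners was followed, and a lower one may exist. The guess for the barrier, 10.0 kcal/mol, lay 14.0 kcal/mol too low. The second minimum sits 7.4 kcal/mol above the first, with a barrier that comes to 16.6 kcal/mol for the way back. The guess for the end minus the start, 3.0 kcal/mol, proved 4.4 kcal/mol too low.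

Geometry next. The hydride still bridges metal and carbon at the saddle point, nearer to carbon, while the proton is on the move. At the start Ir1-H1 is 1.59 Å, at the saddle point 1.97 Å. The guess for Ir1-H1 in the transition structure, 1.73 Å, lay 0.24 Å too short. At the transition state C6-H1 is 1.23 Å, at the end 1.10 Å. On C6-H1 at the transition state the forecaster named 1.50 Å, which is 0.27 Å too long. At the start N3-H3 is 1.02 Å, at the saddle point 1.18 Å. At the end O5-H3 comes to 0.98 Å. The saddle-point length of O5-H3 is left out, as the method fixes it less well. On the carbonyl and the chelate, the notes read as follows. O5-C6 stands at 1.33 Å in the transition structure, against 1.22 Å at the start and 1.41 Å at the end. Ir1-N3 reads 2.08 Å in the transition state, against 2.15 Å at the start and 1.95 Å at the end. Ir1-N4 comes to 2.08 Å at the saddle point, against 2.11 Å at the start and 2.00 Å at the end. The angle Ir1-H1-C6 measures 141° in the transition structure, and the angle N3-H3-O5 measures 166° at the saddle.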